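The whole change is in `Brc1ccc([C:2]2=[CH:4][CH2:6]O[CH2:7]2)cc1>>Brc1ccc(-[c:2]2[cH:4][cH:6]o[cH:7]2)cc1.[H][H]`, and the groups around the reacting atoms can be read straight off it. The starting ring has five members: C2, C4, C6, the oxygen and C7. C2 carries the bromophenyl group, with the bromine para to the ring link, and it is double-bonded to C4. C4 carries one hydrogen and is bonded to C6. C6 and C7 are the two methylene carbons, and each of them is bonded to the ring oxygen. C7 is also bonded to C2. Each methylene thus stands between the oxygen and one end of the alkene.

To a synthetic chemist the starting material is a dihydrofuran with an aryl group on the alkene, and the main product is the furan with that aryl group on the same carbon. The only other product is dihydrogen, and the equation holds no reagent at all. The two carbons that give up a hydrogen are both neighbours of the oxygen. H6 comes from C6 and H7 comes from C7, so H6-C6 breaks, C7-H7 breaks and H6-H7 forms. Two bonds to hydrogen break and one bond forms.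

The ring carbons rearrange their bonds in the same step. C6-C4 rises to a double bond, C2-C7 rises to a double bond, and C4-C2 drops to a single bond. Both carbon-oxygen bonds stay in place as drawn, and the bromophenyl group stays on C2.

How high is the barrier to this loss of dihydrogen from the ring?

No structure was relaxed in a solvent: each number there rests on single points at the gas-phase geometries and is set against the gas phase; energies are electronic, at B3LYP-D3(BJ)/def2-SVP, the barrier counted from the minimum at the reactant end of the path; 0.5 kcal/mol or less counts as about the same.

For the loss of H6 and H7 from the ring, the calculation gives a barrier of 51.4 kcal/mol in the gas phase.

In the conductor-like model acetonitrile raises the barrier by 0.3 kcal/mol and toluene raises it by 0.1 kcal/mol: both count as about the same as in the gas phase.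

In SMD acetonitrile raises the barrier by 0.3 kcal/mol and toluene raises it by 0.4 kcal/mol: both count as about the same as in the gas phase.

For each solvent the two continuum models, the conductor-like one and SMD, give barriers within 0.5 kcal/mol of each other.

The charges are IAO charges.

The named atoms as drawn are C2, C4, C6, C7, H6 and H7: at them H6-H7 forms, H6-C6 and C7-H7 break, C6-C4 and C2-C7 rise to double bonds, and C4-C2 drops to a single bond.

The named atoms bear 0.23 e less charge, whatever its sign, at the transition state than at the reactant end of the path.

Take 100 steps computed alike whose named atoms bear over 0.10 e less charge, signs aside, at the transition state: acetonitrile in the conductor-like model lowers the barrier in 31 of them, leaves it about the same in 36 and raises it in 33; this step is among the 36 with about the same barrier; in SMD acetonitrile leaves this step's barrier about the same.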